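A: Start from `C[C:5](=[O:8])[O:7][CH2:9][CH2:3]C(F)(F)F`. An acetate ester: the carbonyl carbon C5 carries a methyl group, the carbonyl oxygen O8 and the ester oxygen O7. O7 is bonded to the methylene carbon C9. Next to C9 sits C3, which bears H3 and a trifluoromethyl group.

B: Which bonds have to change to reach `CC(=O)O` and `C=CC(F)(F)F`?

A: H3-O8 forms, while H3-C3 breaks and C9-O7 breaks. C3-C9 and C5-O7 each rise to a double bond, and C5-O8 drops to a single bond. The reacting atoms form a ring of six atoms at the transition state.

B: What would one expect for the height, from the structures alone?

A: The forecaster reasoned that the trifluoromethyl group should help the hydrogen transfer by making H3 more acidic. It reasoned that the same group would hurt any positive character growing on C9, and that the two effects would roughly cancel. The forecaster expected a high barrier of the kind it associated with six-centre eliminations.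

B: And the reaction energy?

A: The forecaster argued that trading two single bonds for a pi bond and an oxygen-hydrogen bond should cost some energy. It thought the trifluoromethyl group would destabilise the alkene somewhat, so it expected a slightly unfavourable balance.

B: Then state the convention.

A: For everything below, the level is ωB97M-V/def2-TZVP//B3LYP-D3(BJ)/def2-SVP in the gas phase and the energies are given in electronic energy, unless something else is named; a barrier is counted from the reactant at its lowest located minimum. The saddle point comes with a barrier of 49.4 kcal/mol in electronic energy above the reactant at its lowest located minimum at ωB97M-V/def2-TZVP//B3LYP-D3(BJ)/def2-SVP in the gas phase.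

B: The height, judged: the blind forecast of 48.0 kcal/mol for the barrier in electronic energy above the reactant at its lowest located minimum at ωB97M-V/def2-TZVP//B3LYP-D3(BJ)/def2-SVP in the gas phase lies 1.4 kcal/mol under the calculated value and counts as a hit.

A: Across the whole step there is a 20.1 kcal/mol reaction energy in electronic energy between the separate, relaxed molecules of the two sides at ωB97M-V/def2-TZVP//B3LYP-D3(BJ)/def2-SVP in the gas phase. The blind forecast of 12.0 kcal/mol for the reaction energy in electronic energy between the separate, relaxed molecules of the two sides at ωB97M-V/def2-TZVP//B3LYP-D3(BJ)/def2-SVP in the gas phase lies 8.1 kcal/mol under the calculated value.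

B: Now the kinds of energy, one after another.

A: With vibrations in their ground state, going from electronic energy to electronic energy with zero-point energy at B3LYP-D3(BJ)/def2-SVP in the gas phase lowers the barrier, counted from the reactant at its lowest located minimum, by 4.7 kcal/mol. Then the enthalpy.

B: Meaning what?

A: The enthalpy of activation is the difference in heat content between saddle point and reactant, thermal terms included.

A: Here the calculation has a barrier of 44.8 kcal/mol in enthalpy above the reactant at its lowest located minimum at ωB97M-V/def2-TZVP//B3LYP-D3(BJ)/def2-SVP in the gas phase. One step on stands a barrier of 44.1 kcal/mol in free energy (harmonic, 1 atm) above the reactant at its lowest located minimum at ωB97M-V/def2-TZVP//B3LYP-D3(BJ)/def2-SVP in the gas phase.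

B: And with the low modes treated differently, at the other standard state?

A: That yields a barrier of 44.5 kcal/mol in free energy (low modes after Grimme, 1 M) above the reactant at its lowest located minimum at ωB97M-V/def2-TZVP//B3LYP-D3(BJ)/def2-SVP in the gas phase.

B: What about another starting point for the count?

A: Counting along the path itself, one finds a barrier of 49.4 kcal/mol in electronic energy above the minimum at the reactant end of the path at ωB97M-V/def2-TZVP//B3LYP-D3(BJ)/def2-SVP in the gas phase.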